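`[H]/N=[CH:2]\[C:5](C)(C)[CH:1]=[CH2:6]`

The ring in which the bonds change holds four atoms at the saddle point, C2, C5, C1 and C6, in this reaction: `[H]/N=[CH:2]\[C:5](C)(C)[CH:1]=[CH2:6]>>[H]/N=[CH:2]\[CH2:6][CH:1]=[C:5](C)C`.

Sorted by what happens to the bonds, this step stands with steps that start from one molecule, from two public data sets, recomputed at one level, in which likewise a carbon-carbon bond forms, a carbon-carbon bond breaks, a carbon-carbon single bond becomes a double bond and a carbon-carbon double bond becomes a single bond. For the class it counts which bonds change and which of them share an atom, nothing else in the molecule; no member has more than 10 non-hydrogen atoms.

What is the starting molecule? It is an open chain built around C5. One arm is an imine: its nitrogen carries one hydrogen, and its carbon, C2, carries one hydrogen and is bonded to C5. The other arm is a vinyl group: C1 carries one hydrogen and is double-bonded to C6, a methylene end that is bonded to C1 alone among the heavy atoms. C5 has no hydrogen and bears two methyl groups beside C2 and C1.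

Which bonds change? C5-C2 breaks, and C6-C2 forms. C5-C1 rises to a double bond, and C6-C1 drops to a single bond. Two of these four bonds end at C2 and two end at C1.

What is new in the product? C6 is a methylene group that links C2 to C1. The new double bond joins C1, with its one hydrogen, to C5, with its two methyl groups.

The two barriers are taken from the minimum at the reactant end of the path; one level serves throughout, B3LYP-D3(BJ)/def2-SVP, for geometries and harmonic frequencies too; free energies are for an ideal gas at 1 atm, 298.15 K; in this class one molecule passes through the saddle point. From electronic to Gibbs free energy a barrier adds three changes: zero-point energy, thermal enthalpy, and entropy times minus the temperature. This step's barrier is 74.5 kcal/mol in electronic energy and 71.4 kcal/mol in free energy: a correction of -3.1 kcal/mol. 812 of this class's steps give a median correction of -2.1 kcal/mol; their middle four fifths span -3.8 kcal/mol to -0.1 kcal/mol; the step told here lies inside that range. With only the electronic barrier of a further step in hand: take off 2.1 kcal/mol, keep 2.0 kcal/mol as margin; at least four of five counted steps lay inside. What the median correction gives here, 72.4 kcal/mol, misses the computed 71.4 kcal/mol by 1.0 kcal/mol: inside the margin.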